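What is the barrier of this step, and how far does the number differ from one level of theory to another?

Let us begin with the bonds to be made and broken in `COC(=O)CC[C@@H:1]([CH2:6]C)[O:9][C:3](SC)=[S:5]>>COC(=O)CC/[CH:1]=[CH:6]\C.CS[C:3](=[O:9])[SH:5]`: H6-S5 forms, H6-C6 breaks and C1-O9 breaks. Now read the left side slowly. C1 carries the ester chain and O9, and O9 is joined to C3. C3 bears S5 through a double bond and also a second sulfur with its methyl group. C6 is the neighbour of C1, and it carries H6 and a methyl group. On the right side, C6-C1 has risen to a double bond and O9-C3 has risen to a double bond. C3-S5 drops to a single bond, and S5 now carries the former H6.

As drawn, from left to right, this step is a Chugaev elimination.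

At the saddle point, the reacting atoms H6, S5, C3, O9, C1 and C6 form a ring of six atoms. That saddle point and the minima on both sides were optimised at B3LYP-D3(BJ)/def2-SVP, and each other level here is a single point on those geometries. That leaves three questions for you to keep in mind. How high is the barrier at the level of the geometries? What does each single point give? How far does each one stand from the level of the geometries?

The setting, unless another is named: electronic energy, B3LYP-D3(BJ)/def2-SVP, the gas phase, with a barrier measured from the reactant at its lowest located minimum.

The step has a barrier of 36.3 kcal/mol at B3LYP-D3(BJ)/def2-SVP in the gas phase, in electronic energy, above the reactant at its lowest located minimum. The single point with the dispersion term removed comes to a barrier of 34.7 kcal/mol at B3LYP/def2-SVP//B3LYP-D3(BJ)/def2-SVP in the gas phase, in electronic energy, above the reactant at its lowest located minimum. A change of basis set, with the dispersion term back in place, gives a barrier of 33.7 kcal/mol at B3LYP-D3(BJ)/def2-TZVP//B3LYP-D3(BJ)/def2-SVP in the gas phase, in electronic energy, above the reactant at its lowest located minimum. One further single point, with another functional on that basis set, gives a barrier of 42.3 kcal/mol at M06-2X/def2-TZVP//B3LYP-D3(BJ)/def2-SVP in the gas phase, in electronic energy, above the reactant at its lowest located minimum.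

Now the reaction energies, in the same order. The step as drawn comes with an 18.2 kcal/mol reaction energy at B3LYP-D3(BJ)/def2-SVP in the gas phase, in electronic energy, between the separate, relaxed molecules of the two sides. The single point with the dispersion term removed has a 9.9 kcal/mol reaction energy at B3LYP/def2-SVP//B3LYP-D3(BJ)/def2-SVP in the gas phase, in electronic energy, between the separate, relaxed molecules of the two sides. The change of basis set brings a 12.1 kcal/mol reaction energy at B3LYP-D3(BJ)/def2-TZVP//B3LYP-D3(BJ)/def2-SVP in the gas phase, in electronic energy, between the separate, relaxed molecules of the two sides. The final single point has a 16.0 kcal/mol reaction energy at M06-2X/def2-TZVP//B3LYP-D3(BJ)/def2-SVP in the gas phase, in electronic energy, between the separate, relaxed molecules of the two sides.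

That brings us to the shifts in the barrier, and we keep the same order. Start with the dispersion term. At B3LYP-D3(BJ)/def2-SVP, in electronic energy, the D3(BJ) dispersion term raises the barrier, counted from the reactant at its lowest located minimum, by 1.6 kcal/mol. The basis set comes next. Going from B3LYP-D3(BJ)/def2-SVP to B3LYP-D3(BJ)/def2-TZVP//B3LYP-D3(BJ)/def2-SVP, in electronic energy in the gas phase, lowers the barrier, counted from the reactant at its lowest located minimum, by 2.6 kcal/mol. That leaves the final single point. Going from B3LYP-D3(BJ)/def2-SVP to M06-2X/def2-TZVP//B3LYP-D3(BJ)/def2-SVP, in electronic energy in the gas phase, raises the barrier, counted from the reactant at its lowest located minimum, by 6.0 kcal/mol.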